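Bonds to make in `[CH:6]#[N+:2][S-:1].C[C:8](C)=[CH:5]C=O>>C[C:8]1(C)[CH:6]=[N:2][S:1][C@@H:5]1C=O`: C6-C8 and S1-C5. None is broken outright, but C6-N2 drops from triple to double and C8-C5 drops to a single bond. As drawn, from left to right, this step is a 1,3-dipolar cycloaddition of a nitrile sulfide to an alkene. Left side, the nitrile sulfide: a three-atom chain with one hydrogen on C6, the formal plus charge on N2 and the formal minus charge on S1 at the other end. Left side, the alkene: an unsaturated aldehyde, with two methyl groups on C8, and one hydrogen and the aldehyde group on C5. Right side: one neutral molecule, a five-membered ring of sulfur, nitrogen and three carbons. C8 now has four carbon neighbours: both methyl groups, C6 and C5. C5 carries S1, C8, its hydrogen and the aldehyde group, and it is drawn as a stereocentre. N2 and S1 have lost their formal charges. Each reaction energy is taken between the separate, relaxed molecules of the two sides; electronic energies in the gas phase are used throughout; the geometries come from B3LYP-D3(BJ)/def2-SVP and stay the same at both levels. This step's reaction energy is -39.1 kcal/mol at B3LYP-D3(BJ)/def2-SVP and -37.8 kcal/mol at B3LYP-D3(BJ)/def2-TZVP; that is a shift of +1.3 kcal/mol. For this class (792 counted steps), the median shift is +3.6 kcal/mol, with eight of ten between +2.7 kcal/mol and +4.7 kcal/mol; this step is among those counted and lies under that span. On a further step of the class, the reaction energy at B3LYP-D3(BJ)/def2-TZVP is estimated as the one at B3LYP-D3(BJ)/def2-SVP plus 3.6 kcal/mol, give or take 1.1 kcal/mol, as far as that span reaches from the median; what the margin covers is the shift's spread among the counted steps, not the error of either level. Applied to this step, the rule turns -39.1 kcal/mol into -35.5 kcal/mol (plus 3.6 kcal/mol), where B3LYP-D3(BJ)/def2-TZVP gives -37.8 kcal/mol, a gap of 2.3 kcal/mol, outside the margin. This step's reaction energy is better taken from ωB97M-V/def2-TZVP, which on the same geometries gives -49.1 kcal/mol.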